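`COC(OC)[CH2:5][OH:7].C[C:6](C(F)(F)F)=[O:4]`

The bonds to be made are H5-C6 and H7-O4, the bonds to be broken are H5-C5 and O7-H7, and the labels sit on the reaction as drawn: `COC(OC)[CH2:5][OH:7].C[C:6](C(F)(F)F)=[O:4]>>COC(OC)[CH:5]=[O:7].C[C@H:6](C(F)(F)F)[OH:4]`. The step drawn here, read from left to right, is an uncatalysed transfer of two hydrogens from an alcohol to a carbonyl group.

The alcohol, `COC(OC)[CH2:5][OH:7]`, is built on a two-carbon chain. C5 is its methylene carbon: it bears O7, H5, a second hydrogen that carries no label, and the neighbouring chain carbon. That neighbour is an acetal carbon with two methoxy groups and one hydrogen of its own, and none of its bonds is among the bonds that change. O7 is the hydroxyl oxygen and bears H7.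

The carbonyl partner, `C[C:6](C(F)(F)F)=[O:4]`, is a ketone. C6 is its carbonyl carbon: it is double-bonded to O4 and carries a methyl group and a trifluoromethyl group. As drawn, neither C6 nor O4 bears a hydrogen.

H5 passes from carbon to carbon, from C5 to C6, and H7 passes from oxygen to oxygen, from O7 to O4. Both transfers are drawn in the same step, between one alcohol and one ketone, with no third molecule on either side. On the alcohol side, C5-O7 rises to a double bond. On the ketone side, C6-O4 drops to a single bond.

The alcohol has become an aldehyde, `COC([CH:5]=[O:7])OC`, and C5 now bears the unnamed hydrogen. The ketone has become a secondary alcohol, `C[C@@H:6]([OH:4])C(F)(F)F`, and C6 now bears four different groups: methyl, trifluoromethyl, the former H5 and O4. It is a stereocentre, drawn as one of its two mirror forms.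

Electronic energies in the gas phase, barriers from the separated molecules; both levels on geometries from B3LYP-D3(BJ)/def2-SVP. This step's barrier reads 18.8 kcal/mol at B3LYP-D3(BJ)/def2-SVP and 28.8 kcal/mol at ωB97M-V/def2-TZVP, a move by +10.0 kcal/mol. Its class, 38 steps computed alike, has a median of +9.0 kcal/mol for that change, with eight of ten from +8.6 kcal/mol to +10.0 kcal/mol: this step lies at the upper edge of that span. Add the class's median to a barrier at B3LYP-D3(BJ)/def2-SVP: in eight of ten or more of these steps the sum lay within 1.0 kcal/mol of the barrier at ωB97M-V/def2-TZVP; on a next step of the class allow for as much. Held against this step: the sum, 27.8 kcal/mol, lies 1.0 kcal/mol from the barrier at ωB97M-V/def2-TZVP, 28.8 kcal/mol: inside the allowance.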